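At the saddle point of this step, how far has each new bond come, and what does reaching that point cost? The step as drawn is `C[Si](C)(C)[c:5]1[cH:1][cH:6]o[cH:7]1.FC[CH:3]=[O:8]>>C[Si](C)(C)[C:5]1=[CH:1][C@H:6]2O[C@@H:7]1[O:8][C@@H:3]2CF`. The step drawn here, read from left to right, is a hetero-Diels-Alder reaction of a diene with a heterodienophile. Partner A is `C[Si](C)(C)[c:5]1[cH:1][cH:6]o[cH:7]1`, which bears C1, C5, C6 and C7, and partner B is `[O:8]=[CH:3]CF`, which bears C3 and O8.

Read the drawing atom by atom. C6 and C7 are the two ring carbons bonded to the ring oxygen of partner A. The trimethylsilyl group stands on C5, beside C7, and C1 carries a hydrogen. In partner B, C3 carries the fluoromethyl group and is double-bonded to O8. Two bonds form, C6-C3 and C7-O8, and they close a new ring of six atoms: C6, C1, C5, C7, O8 and C3. C1-C5 rises to a double bond, while C6-C1, C5-C7 and C3-O8 each drop to a single bond.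

What do the new bonds look like at the saddle point? The transition state is exo, and the optimised structure has 1.84 Å for C6-C3 and 2.03 Å for C7-O8 at the transition state. Those lengths need a yardstick. The ends of the path supply one, with C6-C3 measuring 1.57 Å at the product end of the path and C7-O8 measuring 1.45 Å. For a second gauge, the bond orders are of Wiberg's kind, in the IAO basis and the charges are IAO charges, at B3LYP-D3(BJ)/def2-SVP. C6-C3 has made 65% of its change in bond order at the transition state, and C7-O8 has made 40% of its change in bond order. C6-C3 is further along than C7-O8 at the transition state.

Where does this point lie between the two ends, and does the path pause on the way? The saddle point is central, and the path runs in one stage.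

Which partner gives electrons? Partner A has given up 0.32 e of charge at the transition state, and partner B has taken up 0.32 e of charge at the transition state. What do the frontier orbitals say of that direction? The gap from the HOMO of partner B to the LUMO of partner A at B3LYP-D3(BJ)/def2-SVP, 7.7 eV, is larger than the gap from the HOMO of partner A to the LUMO of partner B at B3LYP-D3(BJ)/def2-SVP, 5.0 eV.

Energies come next, and here the level is ωB97X-D/def2-SVP//B3LYP-D3(BJ)/def2-SVP in the gas phase, energies are told in electronic energy and a barrier is measured from the separated molecules, save where something else is named. What does bending each partner into shape cost? The electronic distortion energy of partner B at B3LYP-D3(BJ)/def2-SVP in the gas phase, 21.2 kcal/mol, is smaller than that of partner A, 29.1 kcal/mol. Against that stands an electronic interaction energy of -33.0 kcal/mol between the two distorted partners at the transition state at B3LYP-D3(BJ)/def2-SVP in the gas phase. How high is the climb? The calculation gives a 19.1 kcal/mol barrier at ωB97X-D/def2-SVP//B3LYP-D3(BJ)/def2-SVP in the gas phase, in electronic energy, above the separated molecules. And where does the step end? It closes with a -3.0 kcal/mol reaction energy at ωB97X-D/def2-SVP//B3LYP-D3(BJ)/def2-SVP in the gas phase, in electronic energy, between the separate, relaxed molecules of the two sides.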